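The bonds that have to be made and the bonds that change order carry their atom labels in the reaction as drawn: `C[C:2]1=[CH:5]C[CH:6]=[CH:9]1.O=C[CH:3]=[CH2:4]>>C[C:2]1=[CH:9][C@@H:6]2C[C@H:5]1[C@H:3](C=O)[CH2:4]2`. The step drawn here, read from left to right, is a Diels-Alder reaction.

Two new bonds have to be made, C5-C3 and C6-C4. C5-C2 drops to a single bond, C9-C6 drops to a single bond, and C3-C4 drops to a single bond. C2-C9, a single bond in the starting ring, rises to a double bond. No bond breaks outright.

The diene, `C[C:2]1=[CH:5]C[CH:6]=[CH:9]1`, is a five-membered carbon ring. Its four diene carbons run C5, C2, C9, C6, and a methylene carbon closes the ring between C5 and C6. The two ends of the diene, C5 and C6, each bear one hydrogen. The methyl group stands on C2, an inner carbon of the diene, next to C5, and C9 bears a hydrogen. The partner, `[CH2:4]=[CH:3]C=O`, is acrolein, with an aldehyde group on C3, while C4 is the methylene end of its carbon-carbon double bond. So C5 meets C3, the carbon bearing the aldehyde group, and C6 meets the methylene end, C4. The transition state of this step is endo, with the aldehyde's carbonyl group s-cis to the C3-C4 double bond, and at the saddle point the reacting atoms form a ring of six atoms.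

The product, `C[C:2]1=[CH:9][C@H:6]2[CH2:4][C@@H:3](C=O)[C@@H:5]1C2`, has a new six-membered ring through C5, C3, C4, C6, C9 and C2, and the methylene carbon of the diene now bridges C5 and C6 across it. C2 keeps its methyl group on the new double bond, and C3 keeps the aldehyde group.

Gas phase, electronic energies, barriers from the separated molecules; the geometries come from B3LYP-D3(BJ)/def2-SVP. From B3LYP/def2-SVP to B3LYP-D3(BJ)/def2-SVP this step's barrier goes from 14.3 kcal/mol to 4.8 kcal/mol: by -9.5 kcal/mol. Over 3,831 steps of the class, computed alike, that change has a median of -10.5 kcal/mol; its middle eight tenths run from -12.3 kcal/mol to -9.0 kcal/mol: this step lies inside that span. What to allow for on a next step of this class computed alike: 1.8 kcal/mol around the barrier at B3LYP/def2-SVP with the class's median added, as in eight of ten or more of these steps. Held against this step: the sum, 3.8 kcal/mol, lies 1.0 kcal/mol from the barrier at B3LYP-D3(BJ)/def2-SVP, 4.8 kcal/mol: inside the allowance.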